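The question is how `C[C:5]1=[C:1](c2ccccc2Cl)[CH2:9][S:3](=O)(=O)[CH2:8]1` gives up sulfur dioxide to leave the diene `C=C(C)C(=C)c1ccccc1Cl`: how high is the barrier, how long are the two carbon-sulfur bonds at the transition state, and where on the path does that transition state stand?

The forecaster pictured a cheletropic extrusion at first sight of the structures, with the ring opening in one concerted motion. The five-membered ring is built from C5, C1, C9, S3 and C8, and S3 carries two oxygen atoms. C5 bears a methyl group, C1 bears an ortho-chlorophenyl group, and the ring's double bond joins C5 and C1. The bonds C9-S3 and C8-S3 must break. C1-C5 drops to a single bond, while C5-C8 and C9-C1 rise to double bonds.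

The forecaster reasoned that both bonds to sulfur would lengthen in one motion as the double bond of the ring shifted outward. It argued that no intermediate should appear, because the electrons would move around a closed loop. The forecaster thought that the cost would lie in stretching two strong carbon-sulfur bonds before the diene and the sulfur dioxide could pay it back. It expected the two ring substituents to lower the barrier slightly compared with the bare ring. The forecaster reasoned that the aryl group on C1 could conjugate with the emerging double bond to C9, so it expected C9-S3 to stretch a little past C8-S3. The forecaster thought that a twist caused by the ortho chlorine would keep this difference small. It inferred a barrier and two stretched bond lengths from these arguments. The forecaster concluded that the transition state would be neither very early nor very late but central.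

For the height of the climb, energies are given in electronic energy at PBE0-D3(BJ)/def2-SVP//B3LYP-D3(BJ)/def2-SVP in the gas phase, unless something else is named, and a barrier is counted from the minimum at the reactant end of the path. Across five levels, the barrier in electronic energy above the minimum at the reactant end of the path in the gas phase, always with the saddle point and the minima on both sides as optimised at B3LYP-D3(BJ)/def2-SVP, comes to 19.9 kcal/mol at B3LYP-D3(BJ)/def2-SVP, 23.2 kcal/mol at B3LYP-D3(BJ)/6-31G(d), 34.1 kcal/mol at PBE0-D3(BJ)/def2-TZVP, 30.7 kcal/mol at ωB97X-D/6-311+G(d,p) and 27.7 kcal/mol at PBE0-D3(BJ)/def2-SVP. The blind forecast of 32.0 kcal/mol for the barrier in electronic energy above the minimum at the reactant end of the path at PBE0-D3(BJ)/def2-SVP//B3LYP-D3(BJ)/def2-SVP in the gas phase was 4.3 kcal/mol too high. Between the two ends of the step, the calculation has a reaction energy in electronic energy between the minima at the two ends of the path at PBE0-D3(BJ)/def2-SVP//B3LYP-D3(BJ)/def2-SVP in the gas phase that comes to 15.7 kcal/mol.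

Now the geometry. The reactant ring has C9-S3 at 1.83 Å at the reactant end of the path and C8-S3 at 1.83 Å. At the saddle point the optimised structure has C9-S3 at 2.18 Å at the transition state. The forecast of 2.45 Å for C9-S3 was 0.27 Å too long. On the other side of sulfur stands C8-S3 at 2.41 Å. The forecast of 2.32 Å for C8-S3 was 0.09 Å too short, which counts as a hit. The guess that C9-S3 would stretch past C8-S3 did not hold: C8-S3 is the longer of the two.

The bonding at that point comes next, and charges are IAO charges and bond orders are Wiberg bond orders in the IAO basis, at B3LYP-D3(BJ)/def2-SVP. The two bonds to sulfur appear as C9-S3 with a bond order of 0.42 at the transition state and C8-S3 with a bond order of 0.30. The carbon skeleton has C9-C1 with a bond order of 1.31, C5-C8 with a bond order of 1.40 and C1-C5 with a bond order of 1.41. Sulfur itself starts with a charge of 1.92 e on S3 at the reactant end of the path and reaches a charge of 1.52 e on S3 at the transition state. C9-S3 has made 46% of its change in bond order, and C8-S3 has made 60% of its change in bond order. On average the two breaking bonds stand at 53% of their change in bond order, and the saddle point has a synchronicity of 0.87 at the transition state. Along the path the bonds change in one stage. Concerning the place of the saddle point on the path, the blind forecast that the transition state would be central holds: the saddle point is central.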